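The reactant `C[NH:9][CH2:4][C:2](C)(C)[O:5]N` carries its two heteroatom groups on neighbouring carbons. C2 is a tertiary carbon: it bears two methyl groups, the oxygen O5 of an aminooxy group, and C4. C4 is a methylene carbon that holds the nitrogen N9 of a methylamino group. In the product `CNC(C)(C)CON` the two groups have changed places. The labelled reaction is `C[NH:9][CH2:4][C:2](C)(C)[O:5]N>>C[NH:9][C:2](C)(C)[CH2:4][O:5]N`. C2-N9 forms and C4-O5 forms. C2-O5 breaks and C4-N9 breaks. The reacting atoms C2, C4, O5 and N9 make up a ring of four atoms at the transition state.

What would one expect from these structures alone? The forecaster pictured a double shift across the bond between C2 and C4, with both migrating groups bridging the two carbons. It reasoned that such an exchange should be costly, since two bonds to carbon would have to loosen before the new ones could compensate. The forecaster thought that the tertiary centre and a bridging amine would bring this cost down from the usual range of such shifts. The forecaster judged C2-O5 to be the bond most willing to break, because the methyl groups on C2 should support cation-like character there. The nitrogen was expected to respond by leaning toward C2, so that C4-N9 would already be stretching while N9 bridged both carbons. The forecaster argued that the aminooxy oxygen would be a poor nucleophile, so that C4-O5 should change after C4-N9. It concluded that the path would run in two stages, nitrogen migration with oxygen departure and then capture of oxygen at C4. The forecaster assumed reactant and product to be close in stability, and the transition state was therefore expected to be central.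

Two conventions come ahead of the numbers. In this discussion the charges are IAO charges and the bond orders are of Wiberg's kind, in the IAO basis. As for the energies, what follows is electronic energy at B3LYP-D3(BJ)/def2-SVP in the gas phase wherever nothing else is named, with each barrier counted from the minimum at the reactant end of the path.

The path is followed from the reactant end. A natural place to stop is the middle of the bond-changing stretch, where the question is how N9 is shared between the two carbons and where O5 stands. There, 50% into the stretch of the path in which the bonds change, the electronic energy at B3LYP-D3(BJ)/def2-SVP in the gas phase stands at 79.8 kcal/mol above the minimum at the reactant end of the path; C2-N9 is 1.77 Å long (bond order 0.54), C4-O5 is 2.32 Å long (0.09), C2-O5 is 2.44 Å long (0.15), C4-N9 is 1.57 Å long (0.80).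

Where does the summit lie? According to the calculation, the transition state comes at 56% of the stretch of the path in which the bonds change. On its position, the blind forecast that the transition state would be central holds: judged by how far the bond changes have come, the transition state is central. The climb to it amounts to a barrier of 81.0 kcal/mol in electronic energy above the minimum at the reactant end of the path at B3LYP-D3(BJ)/def2-SVP in the gas phase. A single-point energy on the same geometry gives a barrier of 81.3 kcal/mol in electronic energy above the minimum at the reactant end of the path at ωB97M-V/def2-TZVP//B3LYP-D3(BJ)/def2-SVP in the gas phase. The blind forecast of 50.0 kcal/mol for the barrier in electronic energy above the minimum at the reactant end of the path at B3LYP-D3(BJ)/def2-SVP in the gas phase was 31.0 kcal/mol too low.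

Beyond the summit the bonds to look at are those at C4, to the nitrogen and to the oxygen. In the computed structures, 74% into the stretch of the path in which the bonds change, the electronic energy at B3LYP-D3(BJ)/def2-SVP in the gas phase stands at 67.4 kcal/mol above the minimum at the reactant end of the path; C2-N9 is 1.56 Å long (bond order 0.85), C4-O5 is 2.03 Å long (0.47), C2-O5 is 2.58 Å long (0.01), C4-N9 is 1.85 Å long (0.39).

What can be said of the sequence? For the two bonds to oxygen, along the path C4-O5 lags behind C2-O5. For the two breaking bonds, along the path C2-O5 changes before C4-N9. Concerning the pair at C4, the blind forecast that C4-N9 would change before C4-O5 along the path has the numbers leaning in its favour: they put C4-N9 ahead, though not by enough on every measure for a firm call. Regarding the overall form of the path, the forecast that the path would run in two stages does not hold: the path has a single stage.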